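Exam question: for the step `[N-:5]=[N+:8]=[O:3].c1cncc(C[C:7]#[CH:2])c1>>c1cncc(C[c:7]2[o:3][n:8][n:5][cH:2]2)c1`, what barrier does each level of theory give, and how far does each lie from the barrier at the level of the geometry?

The ring of atoms in which the bonds change is made of O3, N8, N5, C2 and C7: at the saddle point these reacting atoms form a ring of five atoms. Nitrous oxide, `[N-:5]=[N+:8]=[O:3]`, brings the chain of N5, N8 and O3, with N8 in the middle and N5 and O3 at its ends. The alkyne, `c1cncc(C[C:7]#[CH:2])c1`, brings C7 and C2, joined by the triple bond; C2 carries hydrogen, and C7 carries the methylene group that leads to the pyridine ring. Two bonds form, O3-C7 and N5-C2, so the chain and the alkyne close up into the drawn product, `c1cncc(C[c:7]2[o:3][n:8][n:5][cH:2]2)c1`. The step drawn here, read from left to right, is a 1,3-dipolar cycloaddition of nitrous oxide to an alkyne.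

The saddle point and the minima on both sides were optimised at B3LYP-D3(BJ)/def2-SVP, and every other level is a single point on those structures. How high is the barrier at the level of the geometry, what does each other level give, and what does the dispersion term contribute? Here the level is B3LYP-D3(BJ)/def2-SVP in the gas phase, energies are told in electronic energy and a barrier is measured from the separated molecules, save where something else is named. The calculation finds a 22.9 kcal/mol barrier at B3LYP-D3(BJ)/def2-SVP in the gas phase, in electronic energy, above the separated molecules. The first single point brings a 24.3 kcal/mol barrier at B3LYP/6-31G(d)//B3LYP-D3(BJ)/def2-SVP in the gas phase, in electronic energy, above the separated molecules. Another basis set gives a 26.6 kcal/mol barrier at B3LYP/def2-SVP//B3LYP-D3(BJ)/def2-SVP in the gas phase, in electronic energy, above the separated molecules. A change of functional brings a 25.6 kcal/mol barrier at PBE0-D3(BJ)/def2-TZVP//B3LYP-D3(BJ)/def2-SVP in the gas phase, in electronic energy, above the separated molecules. The last single point yields a 28.2 kcal/mol barrier at ωB97X-D/6-311+G(d,p)//B3LYP-D3(BJ)/def2-SVP in the gas phase, in electronic energy, above the separated molecules.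

Now the reaction energies. For the whole step, the level of the geometry gives a reaction energy of -46.1 kcal/mol at B3LYP-D3(BJ)/def2-SVP in the gas phase, in electronic energy, between the separate, relaxed molecules of the two sides. Single points on the same minima give a reaction energy of -46.9 kcal/mol at B3LYP/6-31G(d)//B3LYP-D3(BJ)/def2-SVP in the gas phase, in electronic energy, between the separate, relaxed molecules of the two sides and a reaction energy of -42.0 kcal/mol at B3LYP/def2-SVP//B3LYP-D3(BJ)/def2-SVP in the gas phase, in electronic energy, between the separate, relaxed molecules of the two sides. The remaining two levels give a reaction energy of -48.7 kcal/mol at PBE0-D3(BJ)/def2-TZVP//B3LYP-D3(BJ)/def2-SVP in the gas phase, in electronic energy, between the separate, relaxed molecules of the two sides and a reaction energy of -46.2 kcal/mol at ωB97X-D/6-311+G(d,p)//B3LYP-D3(BJ)/def2-SVP in the gas phase, in electronic energy, between the separate, relaxed molecules of the two sides.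

What separates each barrier from that of the geometry's own level? For the first single point, going from B3LYP-D3(BJ)/def2-SVP to B3LYP/6-31G(d)//B3LYP-D3(BJ)/def2-SVP, in electronic energy in the gas phase, raises the barrier, counted from the separated molecules, by 1.4 kcal/mol. As for the dispersion term, at B3LYP-D3(BJ)/def2-SVP, in electronic energy, the D3(BJ) dispersion term lowers the barrier, counted from the separated molecules, by 3.7 kcal/mol. With the change of functional, going from B3LYP-D3(BJ)/def2-SVP to PBE0-D3(BJ)/def2-TZVP//B3LYP-D3(BJ)/def2-SVP, in electronic energy in the gas phase, raises the barrier, counted from the separated molecules, by 2.7 kcal/mol. And for the last single point, going from B3LYP-D3(BJ)/def2-SVP to ωB97X-D/6-311+G(d,p)//B3LYP-D3(BJ)/def2-SVP, in electronic energy in the gas phase, raises the barrier, counted from the separated molecules, by 5.3 kcal/mol.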